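`CC[c:9]1[n:10][n:1][cH:5][n:7][n:2]1.C[C:6]#[CH:4]>>CC[C@:9]12[N:10]=[N:1][C@H:5]([N:7]=[N:2]1)[C:6](C)=[CH:4]2`

`CC[c:9]1[n:10][n:1][cH:5][n:7][n:2]1.[CH:4]#[CH:6]>>CC[C@@:9]12[N:10]=[N:1][C@@H:5]([N:7]=[N:2]1)[CH:6]=[CH:4]2`

As drawn, from left to right, either reaction is a Diels-Alder reaction of an azine with an alkyne.

The ring partner stays the same in the methyl member and the hydrogen member: a tetrazine, a six-membered ring running C9, N10, N1, C5, N7, N2, with four nitrogens and two carbons. C9 carries an ethyl group and C5 carries a hydrogen. The other partner is a small alkyne with C4 and C6 as its triple-bonded carbons, and C4 carries a hydrogen in both members. In each member two new bonds form, C9-C4 and C5-C6, and the alkyne ends up spanning the ring. No bond breaks as drawn. In the ring, C9-N2, C9-N10, N7-C5 and N1-C5 drop to single bonds, while N2-N7 and N10-N1 rise to double bonds. In the alkyne, C4-C6 drops to a double bond. The one change is the group on C6, an atom that gains a bond: the methyl member has a methyl group there, making its alkyne propyne, and the hydrogen member has a hydrogen there, making its alkyne acetylene. Each product is bicyclic, with C9 and C5 as bridgeheads joined by three two-atom bridges: N10-N1, N2-N7 and C4-C6. C9 keeps the ethyl group, C5 keeps its hydrogen, and the group on C6 sits on the carbon-carbon double bond, next to C5.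

The energies at both levels rest on the geometries optimised at B3LYP-D3(BJ)/def2-SVP; either member's barrier starts from the separated molecules; two barriers that lie 1.0 kcal/mol or less apart count as too close to call; the kind of energy and the medium stay the same throughout: electronic energy, in the gas phase.

The methyl member comes to a barrier of 21.7 kcal/mol at B3LYP/def2-SVP, the hydrogen member to one of 20.4 kcal/mol; between the two lies a gap of 1.3 kcal/mol, the hydrogen member being the lower.

The barriers at B3LYP-D3(BJ)/def2-SVP are 13.6 kcal/mol for the methyl member and 13.6 kcal/mol for the hydrogen member, alike to the tenth and so too close to call.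

With the change of level the methyl member's barrier moves by -8.1 kcal/mol and the hydrogen member's by -6.8 kcal/mol; taken as the hydrogen member's barrier less the methyl member's, the gap is -1.3 kcal/mol at B3LYP/def2-SVP and 0.0 kcal/mol at B3LYP-D3(BJ)/def2-SVP, a move of 1.3 kcal/mol.

Over 50 counted pairs, made of 50 reactions of this class, the sizes of the moves have these medians: 8.0 kcal/mol for a barrier, 0.9 kcal/mol for a gap; for eight of ten gaps the move is 1.2 kcal/mol or less; where the gap is called at B3LYP/def2-SVP, in 28 pairs, the order holds at B3LYP-D3(BJ)/def2-SVP in 15, turns in none and is too close to call in 13; this pair is one of those counted.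

Turning to a further pair of the class, the gap at B3LYP/def2-SVP stands for the gap at B3LYP-D3(BJ)/def2-SVP, give or take 1.2 kcal/mol in eight cases of ten; a single barrier is another matter: its median move, 8.0 kcal/mol, is at least twice the gap's, 0.9 kcal/mol; how true either level is lies outside these numbers.

Worked on this pair: a move of 1.3 kcal/mol, beyond the allowance of 1.2 kcal/mol; and the order that is called at B3LYP/def2-SVP cannot be called at B3LYP-D3(BJ)/def2-SVP.

How often such an estimate holds was counted on some computed cases of the class; for further cases it may hold less often.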